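How high is the barrier of the step below, and by how much does that barrier differ from one level of theory to another on the same optimised structures?

In `CC(C)/[CH:7]=[S+:8]/[O-:6].C/[CH:4]=[CH:9]\OC(F)(F)F>>CC(C)[C@@H:7]1[S:8][O:6][C@@H:4](C)[C@H:9]1OC(F)(F)F`, C7 carries the isopropyl group and is doubly bonded to S8, and S8 bears O6; the formal charges are plus on S8 and minus on O6. On the alkene, C4 carries a methyl group and C9 carries the trifluoromethoxy group. As drawn, from left to right, this step is a 1,3-dipolar cycloaddition of a sulfine (a thiocarbonyl oxide) to an alkene. Two bonds form, C7-C9 and O6-C4. C7-S8 drops to a single bond, and C9-C4 drops to a single bond. The product is a ring of five atoms: C7, S8, O6, C4 and C9.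

The saddle point and the minima on both sides were optimised at B3LYP-D3(BJ)/def2-SVP, and every other level here is a single point on those structures. At the saddle point the reacting atoms form a ring of five atoms, and the shape is exo, with the methyl group as the reference. How high does the saddle point stand? What does each other level give for it, and by how much does each differ from the level of the geometry?

The level is B3LYP-D3(BJ)/def2-SVP in the gas phase and the energies are given in electronic energy, unless something else is named; a barrier is counted from the separated molecules. On that footing the calculation arrives at a barrier in electronic energy above the separated molecules at B3LYP-D3(BJ)/def2-SVP in the gas phase that comes to 9.0 kcal/mol. The single point that keeps the functional and changes the basis set returns a barrier in electronic energy above the separated molecules at B3LYP-D3(BJ)/def2-TZVP//B3LYP-D3(BJ)/def2-SVP in the gas phase that comes to 18.7 kcal/mol. With another functional and another basis set comes a barrier in electronic energy above the separated molecules at M06-2X/6-311+G(d,p)//B3LYP-D3(BJ)/def2-SVP in the gas phase that comes to 13.9 kcal/mol. The single point that keeps the basis set and changes the functional yields a barrier in electronic energy above the separated molecules at ωB97X-D/def2-SVP//B3LYP-D3(BJ)/def2-SVP in the gas phase that comes to 14.0 kcal/mol.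

Now the two sides of the step, product against separated reactants. The geometry's own level assigns them a reaction energy in electronic energy between the separate, relaxed molecules of the two sides at B3LYP-D3(BJ)/def2-SVP in the gas phase that comes to -45.5 kcal/mol. The same order of single points then brings a reaction energy in electronic energy between the separate, relaxed molecules of the two sides at B3LYP-D3(BJ)/def2-TZVP//B3LYP-D3(BJ)/def2-SVP in the gas phase that comes to -26.0 kcal/mol. Next stands a reaction energy in electronic energy between the separate, relaxed molecules of the two sides at M06-2X/6-311+G(d,p)//B3LYP-D3(BJ)/def2-SVP in the gas phase that comes to -48.1 kcal/mol. The series closes with a reaction energy in electronic energy between the separate, relaxed molecules of the two sides at ωB97X-D/def2-SVP//B3LYP-D3(BJ)/def2-SVP in the gas phase that comes to -50.6 kcal/mol.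

What separates each barrier from that of the geometry's own level? In electronic energy in the gas phase, the change from B3LYP-D3(BJ)/def2-SVP to B3LYP-D3(BJ)/def2-TZVP//B3LYP-D3(BJ)/def2-SVP raises the barrier, counted from the separated molecules, by 9.6 kcal/mol. Next, in electronic energy in the gas phase, the change from B3LYP-D3(BJ)/def2-SVP to M06-2X/6-311+G(d,p)//B3LYP-D3(BJ)/def2-SVP raises the barrier, counted from the separated molecules, by 4.8 kcal/mol. Finally, in electronic energy in the gas phase, the change from B3LYP-D3(BJ)/def2-SVP to ωB97X-D/def2-SVP//B3LYP-D3(BJ)/def2-SVP raises the barrier, counted from the separated molecules, by 4.9 kcal/mol. Outside that comparison, ωB97M-V/def2-TZVP, which benchmarks usually find more accurate, gives this step a barrier of 20.3 kcal/mol and a reaction energy of -36.3 kcal/mol on the same geometries.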